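I start with what is drawn. One molecule is `C[C:4](C)=[N+:7]=[N-:3]`. C4 carries two methyl groups and is bonded to N7. N7 is bonded to the terminal N3. N7 bears the formal positive charge and N3 the formal negative one. The other molecule is `C/[CH:9]=[CH:1]\C1OCCO1`. C9 and C1 share the double bond, and the drawing has it cis. C9 carries a methyl group and one hydrogen. C1 carries one hydrogen and a dioxolane ring. That ring has five atoms, and the carbon attached to C1 sits between its two oxygens. So each molecule offers two atoms for pairing: C4 and N3 on one, C9 and C1 on the other.

Two pairings are possible, and I write down both. Path 1 is `C[C:4](C)=[N+:7]=[N-:3].C/[CH:9]=[CH:1]\C1OCCO1>>C[C:4]1(C)[N:7]=[N:3][C@@H:1](C2OCCO2)[C@H:9]1C`. Here C4-C9 forms and N3-C1 forms. The product ring runs C4, N7, N3, C1, C9. The dimethyl carbon ends up beside the methyl-bearing carbon, and the carbon with the dioxolane ring is bonded to N3. Path 2 is `C[C:4](C)=[N+:7]=[N-:3].C/[CH:9]=[CH:1]\C1OCCO1>>C[C:4]1(C)[N:7]=[N:3][C@H:9](C)[C@@H:1]1C1OCCO1`. Here C4-C1 forms and N3-C9 forms. The product ring now runs C4, N7, N3, C9, C1. The dimethyl carbon ends up beside the carbon with the dioxolane ring, and the methyl-bearing carbon is bonded to N3. On both paths two bonds form. On both, C4-N7 drops to a single bond, and the double bond between C9 and C1 drops to a single bond. Same atoms, same ring size, different placement of the groups. That is the fork, and I commit to it.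

What would one expect from the structures alone? The forecaster reasoned that the two methyl groups would make C4 the nucleophilic end and N3 the electrophilic end. The forecaster thought that the acetal on C1 would withdraw electrons mildly and leave C9 the better acceptor. The forecaster reasoned that C4 should bond to C9 with N3 closing at C1. The forecaster argued that path 2 would force the dimethyl carbon against the carbon bearing the dioxolane ring, and that this would raise its transition state. The forecaster expected that path 1 would have the lower barrier by a gap estimated from these two biases.

The setting, unless another is named: electronic energy, ωB97M-V/def2-TZVP//B3LYP-D3(BJ)/def2-SVP, the gas phase, with a barrier measured from the separated molecules. On the order of the two barriers, the blind forecast that path 1 would have the lower barrier does not hold: the barrier in electronic energy above the separated molecules at ωB97M-V/def2-TZVP//B3LYP-D3(BJ)/def2-SVP in the gas phase on path 1, 11.7 kcal/mol, is higher than that on path 2, 10.4 kcal/mol. The blind forecast of 2.5 kcal/mol for the gap by which path 1 would lie below the other, both barriers taken in electronic energy above the separated molecules at ωB97M-V/def2-TZVP//B3LYP-D3(BJ)/def2-SVP in the gas phase, came out 3.8 kcal/mol too large.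

Now I walk each path to its saddle point. By bond order is meant the Wiberg bond order in the IAO basis, at B3LYP-D3(BJ)/def2-SVP. On path 1 the reacting atoms form a ring of five atoms at the transition state. Path 1 shows C4-C9 at 2.29 Å and N3-C1 at 2.28 Å at the transition state of path 1. How far have these two bonds come? C4-C9 has covered 34% of the way to its product bond order. N3-C1 has covered 29% of the way to its product bond order. I note the balance between them: C4-C9 and N3-C1 are about equally far along at the transition state of path 1.

I turn to the other pairing. Path 2 shows C4-C1 at 2.31 Å and N3-C9 at 2.24 Å at the transition state of path 2. I ask the same question again. C4-C1 has covered 33% of the way to its product bond order. N3-C9 has covered 31% of the way to its product bond order. At the transition state of path 2, C4-C1 and N3-C9 are about equally far along. I place the two saddle points along their paths: the transition state is early in both paths.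

Now I set the two barriers side by side from their common zero. The barrier in electronic energy above the separated molecules at ωB97M-V/def2-TZVP//B3LYP-D3(BJ)/def2-SVP in the gas phase of path 2 lies 1.3 kcal/mol below that of path 1. I write the verdict down: path 2 is favoured over path 1, of the paths computed.

I look at the two products next. The reaction energy in electronic energy between the separate, relaxed molecules of the two sides at ωB97M-V/def2-TZVP//B3LYP-D3(BJ)/def2-SVP in the gas phase on path 1, -44.6 kcal/mol, is higher than that on path 2, -46.1 kcal/mol.

One comparison remains, on the barriers again. The barrier in electronic energy above the separated molecules at B3LYP-D3(BJ)/def2-SVP in the gas phase on path 1, 7.1 kcal/mol, and that on path 2, 6.2 kcal/mol, are about the same.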